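Note to self, reading straight off the drawing: `CC(=O)[N-:5][N+:3](C)=[CH2:9].C[C:7]#[C:8]CC#N>>CC(=O)[N:5]1[N:3](C)[CH2:9][C:8](CC#N)=[C:7]1C`.

The step drawn here, read from left to right, is a 1,3-dipolar cycloaddition of an azomethine imine to an alkyne.

The azomethine imine `[CH2:9]=[N+:3](C)[N-:5]C(C)=O` is a neutral molecule drawn with two formal charges on neighbouring nitrogens. N5 bears the minus charge and an acetyl group. N3 bears the plus charge and a methyl group, and its double bond runs to C9, a methylene end with two hydrogens. The alkyne `C[C:7]#[C:8]CC#N` is unsymmetrical: C7 bears a methyl group and C8 bears a cyanomethyl group. The product `CC(=O)[N:5]1[C:7](C)=[C:8](CC#N)[CH2:9][N:3]1C` is one molecule, uncharged as drawn, with a five-membered ring that holds two neighbouring nitrogens and three carbons. Two bonds form: C9-C8 joins the methylene end to the alkyne carbon with the cyanomethyl group, and N5-C7 joins the acetyl-bearing nitrogen to the alkyne carbon with the methyl group. No bond is lost outright. C9-N3 drops to a single bond, and C8-C7 drops to a double bond. Neither N5 nor N3 carries a formal charge on the product side.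

The two reaction energies told here are taken between the separate, relaxed molecules of the two sides, as the product side's energy less the reactant side's; a single level serves throughout, B3LYP-D3(BJ)/def2-SVP in the gas phase, for geometries and harmonic frequencies too; in this class two molecules become one.

This step has an electronic reaction energy of -65.6 kcal/mol; with zero-point energy it stands at -61.3 kcal/mol: a correction of +4.3 kcal/mol.

The correction is a change in zero-point energy, the energy that every vibration keeps even at absolute zero: one molecule made from two has more vibrations than the two had together.

Over all 22,029 computed steps in which two molecules become one, whatever their class, none larger than 28 non-hydrogen atoms, +4.5 kcal/mol is the median correction, and from +3.4 kcal/mol to +5.6 kcal/mol lie four in five; a step of an unknown class can go by this: add 4.5 kcal/mol to its electronic reaction energy, give or take 1.1 kcal/mol. That margin comes from the classes counted, most of them cycloadditions, and holds less often outside them.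

Counting this class alone, 137 steps give a median correction of +4.4 kcal/mol, four in five between +4.0 kcal/mol and +4.7 kcal/mol; this step lies inside that range.

Knowing the class sharpens the estimate: add 4.4 kcal/mol to the electronic reaction energy of a further step to reach the one with zero-point energy, margin 0.4 kcal/mol, as far as that range reaches from the median; both margins are on the correction between the two kinds of energy, neither on the level's own error.

On this step, by the count of molecules alone, -65.6 kcal/mol plus 4.5 kcal/mol gives -61.1 kcal/mol, 0.2 kcal/mol from the computed -61.3 kcal/mol: inside the count's margin of 1.1 kcal/mol.

The class's rule, worked likewise: -65.6 kcal/mol plus 4.4 kcal/mol gives -61.2 kcal/mol, 0.1 kcal/mol from the computed -61.3 kcal/mol, inside the class's margin of 0.4 kcal/mol; the nearer estimate is the class's.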